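Bonds to make and break, read off `F[B-:3](F)([CH2:4][CH:8]=[CH2:2])[N+:7](C1CC1)=[CH2:5]>>F[B:3](F)[N:7](C1CC1)[CH2:5][CH2:2][CH:8]=[CH2:4]`: C2-C5 forms and C4-B3 breaks. The step drawn here, read from left to right, is a transfer of the allyl group from boron to the imine carbon within the adduct of an allylborane with an imine, over a ring of six, giving an aminoborane.

In the reactant, B3 carries the formal negative charge and N7 the formal positive one, and the two atoms are bonded to each other. B3 also bears two fluorine atoms and the allyl group, attached through its methylene carbon C4. C8 is the middle carbon of that group, and C2 is its terminal methylene carbon, double-bonded to C8. N7 also bears a cyclopropyl group and is double-bonded to C5, a methylene carbon. At the saddle point the reacting atoms B3, C4, C8, C2, C5 and N7 form a ring of six, a boat. On the way to the product, C8-C4 rises to a double bond, C2-C8 drops to a single bond, and N7-C5 drops to a single bond. In the product, the new C2-C5 bond joins the two former methylene ends, C4 is the terminal methylene carbon of the new double bond, B3 bears two fluorine atoms and N7, and neither B3 nor N7 has a formal charge.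

Barriers from the reactant at its lowest located minimum, in electronic energy, in the gas phase, on geometries optimised at B3LYP-D3(BJ)/def2-SVP. From B3LYP-D3(BJ)/def2-SVP to B3LYP-D3(BJ)/def2-TZVP this step's barrier goes from 11.5 kcal/mol to 12.5 kcal/mol: by +1.0 kcal/mol. The median move among 192 steps of its class computed alike is +1.4 kcal/mol; between +1.0 kcal/mol and +1.9 kcal/mol fall eight of ten moves: this step lies at the lower edge of that span. To estimate the barrier at B3LYP-D3(BJ)/def2-TZVP of a next step computed alike, take its barrier at B3LYP-D3(BJ)/def2-SVP, add the median of the class and keep 0.5 kcal/mol as allowance; eight of ten or more of the counted steps lay inside. Taken as it is, this step's barrier at B3LYP-D3(BJ)/def2-SVP misses the one at B3LYP-D3(BJ)/def2-TZVP by 1.0 kcal/mol; the class's median added gives a sum of 12.9 kcal/mol, 0.4 kcal/mol away: within the allowance. This step is one of the 192 steps counted.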